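The fluoro member: `C[C:5]1=[C:4](F)[CH2:9][N:8]=[N:3][CH2:7]1>>C[C:5]([C:4](F)=[CH2:9])=[CH2:7].[N:8]#[N:3]`. The 2-chlorophenyl member: `C[C:5]1=[C:4](c2ccccc2Cl)[CH2:9][N:8]=[N:3][CH2:7]1>>C[C:5]([C:4](c1ccccc1Cl)=[CH2:9])=[CH2:7].[N:8]#[N:3]`. Read from left to right, both reactions drawn here are of one class: each is a retro-Diels-Alder loss of dinitrogen from a 3,6-dihydropyridazine to a diene.

One group separates the two structures: C4 carries a fluorine atom in the fluoro member and a 2-chlorophenyl ring in the 2-chlorophenyl member. Everything else in the drawings is the same. Each starting material is a six-membered ring of four carbons and two nitrogens, read round as C5, C4, C9, N8, N3 and C7. C4 and C5 share the ring's carbon-carbon double bond, C5 bears a methyl group, C7 and C9 are methylene carbons, and a double bond joins N3 and N8. In both reactions two bonds break, C9-N8 and C7-N3, and no bond forms between atoms that were apart. C9-C4 rises to a double bond, C5-C7 rises to a double bond, and C4-C5 drops to a single bond. N3-N8 ends as the triple bond of dinitrogen. The changed group sits directly on C4, an atom that keeps all its neighbours while its bonds change order, and C4 is next to C9, whose bond to N8 breaks. Each reaction gives two products: dinitrogen and an open-chain diene running from C9 through C4 and C5 to C7, with the changed group still on C4 and the methyl group on C5.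

Gaps of 1.0 kcal/mol or less are left uncalled; the zero of both barriers is the reactant at its lowest located minimum; the barriers are given at B3LYP-D3(BJ)/def2-SVP, in the gas phase, all of them; no structure is optimised anew for the other kind of energy: geometries and harmonic frequencies are those of B3LYP-D3(BJ)/def2-SVP; the free energies are for 298.15 K, each molecule taken as an ideal gas at 1 atm. In electronic energy, the fluoro member has a barrier of 10.7 kcal/mol and the 2-chlorophenyl member one of 11.7 kcal/mol; at 1.0 kcal/mol apart the two are too close to call. The fluoro member comes to a barrier of 8.1 kcal/mol in free energy, the 2-chlorophenyl member to one of 9.6 kcal/mol; between the two lies a gap of 1.5 kcal/mol, the fluoro member being the lower. Going from electronic energy to free energy, the barrier of the fluoro member moves by -2.6 kcal/mol, that of the 2-chlorophenyl member by -2.1 kcal/mol; the 2-chlorophenyl member's barrier less the fluoro member's makes a gap of +1.0 kcal/mol before the change and of +1.5 kcal/mol after, a move of 0.5 kcal/mol. For the 315 pairs counted in this class, which 253 reactions make up, the same change of the kind of energy moves a barrier by 1.8 kcal/mol in the median and a pair's gap by 0.4 kcal/mol, sizes without sign; eight of ten gaps move by 0.7 kcal/mol or less; of the 144 pairs with a called gap in electronic energy the order is the same in free energy for 120, the other way round for none and too close to call for 24; the class's count takes in this pair too. As for a further pair of this class, the gap in free energy is estimated as the gap in electronic energy, plus or minus 0.7 kcal/mol in eight cases of ten; the barriers themselves move at least twice as far: 1.8 kcal/mol in the median against 0.4 kcal/mol; how true the harmonic treatment is lies outside these numbers. For this pair the gap's move is 0.5 kcal/mol: within the 0.7 kcal/mol that covers eight cases of ten; and an order that cannot be called in electronic energy is called in free energy: the lower barrier is the fluoro member's.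

How often such an estimate holds was counted on some computed cases of the class; for further cases it may hold less often.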